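Notes to self on the butene plus peracid step, `C/[CH:1]=[CH:9]\C.C[C:5](=[O:8])[O:6][OH:7]>>C[C@@H:1]1[C@H:9](C)[O:7]1.C[C:5]([OH:8])=[O:6]`. Start with what the drawings show. The alkene `C/[CH:1]=[CH:9]\C` carries one methyl group on C1 and one on C9, both on the same side of the double bond. The peracid `C[C:5](=[O:8])[O:6][OH:7]` has a methyl group on the carbonyl carbon C5, which bears the carbonyl oxygen O8 and the inner peroxide oxygen O6. O6 is joined to the outer oxygen O7, and O7 carries H7. In the products O7 sits in a three-membered ring, `C[C@@H:9]1[O:7][C@@H:1]1C`, and the former H7 sits on O8 of `CC(=O)O`.

Reading off the changes: C1-O7 forms and C9-O7 forms, both to one oxygen. O7-O6 breaks. O7-H7 breaks and H7-O8 forms, so the hydrogen moves across within the peracid. C1-C9 drops to a single bond. In the acid the double bond is drawn to O6, where the peracid had it to O8.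

Before any numbers, the expectation from the structures alone. The forecaster reasoned that the two methyl groups push electron density into the double bond, so the outer oxygen should be attacked readily. It reasoned that the peracid has no strongly withdrawing substituent, so the barrier should not be pushed very low either. The forecaster pictured the main motions at the saddle point as O7 closing on the two carbons while the oxygen-oxygen bond stretches. H7 was expected to stay on O7 until that bond is essentially gone and only then to slide over to O8. The forecaster concluded that carbon-oxygen bond formation would come before the proton transfer, and that the path would run in two stages through one saddle point. The forecaster judged that the saddle point should lie midway between the two ends.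

Conventions, so I do not mix things up when I reread this: energies are given in electronic energy at B3LYP-D3(BJ)/def2-SVP in the gas phase, unless something else is named, and a barrier is counted from the complex of the two partners; bond orders are Wiberg bond orders in the IAO basis.

Now along the path. The place to look at is the top, with attention on O7 and its four neighbours: at 38% of the stretch of the path in which the bonds change the electronic energy at B3LYP-D3(BJ)/def2-SVP in the gas phase is 17.4 kcal/mol above the complex of the two partners, with C1-O7 at 2.11 Å (bond order 0.29), C9-O7 at 2.08 Å (0.29), H7-O8 at 1.61 Å (0.16), O7-H7 at 1.01 Å (0.71), O7-O6 at 1.84 Å (0.52). That is also where the transition state lies at 38% of the stretch of the path in which the bonds change. On the position, then, the blind forecast that the transition state would be central does not hold: judged by how far the bond changes have come, the transition state is early.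

The height itself is a barrier of 17.4 kcal/mol in electronic energy above the complex of the two partners at B3LYP-D3(BJ)/def2-SVP in the gas phase. A single point on the same geometry gives a barrier of 26.3 kcal/mol in electronic energy above the complex of the two partners at ωB97M-V/def2-TZVP//B3LYP-D3(BJ)/def2-SVP in the gas phase. The blind forecast of 15.0 kcal/mol for the barrier in electronic energy above the complex of the two partners at B3LYP-D3(BJ)/def2-SVP in the gas phase lies 2.4 kcal/mol under the calculated value.

What to watch next is H7: where does it sit once the ring carbons have taken hold of O7? Near the product end, at 98% of the stretch of the path in which the bonds change the electronic energy at B3LYP-D3(BJ)/def2-SVP in the gas phase is 31.2 kcal/mol below the complex of the two partners, with C1-O7 at 1.60 Å (bond order 0.84), C9-O7 at 1.57 Å (0.85), H7-O8 at 1.01 Å (0.68), O7-H7 at 1.58 Å (0.17), O7-O6 at 2.32 Å (0.02).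

Do the bonds go as a group or in sequence? For the two ring bonds, along the path C9-O7 and C1-O7 change together. For the two bonds to the hydrogen, along the path H7-O8 and O7-H7 change together. Between the peroxide bond and the hydrogen, along the path O7-O6 changes before O7-H7. Between one ring bond and the hydrogen, along the path C9-O7 changes before O7-H7. For the other ring bond, the blind forecast that C1-O7 would change before O7-H7 along the path has the numbers leaning in its favour: they put C1-O7 ahead, though not by enough on every measure for a firm call. Regarding the number of stages, the forecast that the path would run in two stages does not hold: the path has a single stage.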